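Notes to self on a four-atom exchange between methanol and an imino aldehyde. What the forecaster could see: the two reactants `C[OH:7]` and `[H]/N=[CH:9]\[CH:1]=O`, the two products `[H]/N=[CH:9]\[O:7]C` and `O=[CH2:1]`, the list of bonds that change, the method and the medium. What it could not see: any energy, any distance, any bond order from the calculation.

Reading the drawn structures myself. In the reactants O7 carries H7 and a methyl group, and C9, the imine carbon, is bonded to the aldehyde carbon C1. In the products O7 sits on C9 and the former H7 sits on C1. Four bonds change: O7-C9 forms, H7-C1 forms, O7-H7 breaks, C1-C9 breaks. The four atoms O7, H7, C1 and C9 make a ring of four atoms at the transition state. Whole reaction for reference: `C[OH:7].[H]/N=[CH:9]\[CH:1]=O>>[H]/N=[CH:9]\[O:7]C.O=[CH2:1]`.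

Now the forecast. The forecaster pictured a single event in a closed four-membered arrangement with the hydrogen at one corner. It reasoned that such an arrangement would demand a great deal of distortion and would lack the orbital overlap that a wider cyclic transfer would enjoy, so the barrier should be high compared with ordinary additions of alcohols to imines. The forecaster thought the formyl group on the imine carbon would ease the attack of the oxygen, and it mistakenly thought that conjugation would weaken the carbon-carbon bond somewhat, though conjugation, if anything, strengthens that bond. The forecaster argued that the hydrogen transfer would get no help from a base and that the methyl group would contribute little. The forecaster concluded that the transition state should be late. It expected the new carbon-oxygen bond to be largely formed there, and it expected the oxygen-hydrogen bond to be clearly stretched, with the hydrogen between O7 and C1.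

On to the calculation, geometry before energy. The saddle point shows lengths of 1.52 Å for H7-C1 and 1.84 Å for O7-C9 and 1.14 Å for O7-H7 and 2.33 Å for C1-C9 at the transition state. A note on terms for what comes next: by bond order is meant the Wiberg bond order in the IAO basis, by charge the IAO charge, at B3LYP-D3(BJ)/def2-SVP on the data set's geometries. For the two forming bonds the calculation gives an O7-C9 bond order of 0.45 at the transition state and an H7-C1 bond order of 0.34. For the two breaking bonds: the bond order of O7-H7 at the transition state, 0.46, is larger than that of C1-C9, 0.22. Turned into shares of each bond's change: O7-C9 stands at 42% of its change in bond order at the transition state, and H7-C1 stands at 37% of its change in bond order. By this measure O7-C9 is less advanced than the largely formed bond that the forecaster expected. On the breaking side: O7-H7 stands at 47% of its change in bond order, and C1-C9 stands at 78% of its change in bond order. The carbon-carbon bond against the new carbon-oxygen bond: at the transition state, O7-C9 is less advanced than C1-C9. Averaged over the ring: the four forming and breaking bonds have made 51% of their change in bond order on average at the transition state. The charges around the ring come out as -0.45 e on O7, 0.27 e on H7 and 0.16 e on C9.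

Energies need a convention: barriers are counted from the separate reactants, each as the data set optimised it on its own; unless something else is named they are given in electronic energy, in the gas phase, at B3LYP-D3/TZVP. The RGD1 data set gives the energies, at B3LYP-D3/TZVP; ours, on the set's geometries, are the bond orders and charges, at B3LYP-D3(BJ)/def2-SVP; the set assigned the saddle point to this reaction with a trained classifier, and it reports no path followed from it at a DFT level. The calculation gives a barrier in electronic energy at B3LYP-D3/TZVP in the gas phase (above the separate reactants, each as the data set optimised it on its own) that comes to 73.4 kcal/mol. Between the two sides it gives a -1.4 kcal/mol reaction energy in electronic energy at B3LYP-D3/TZVP in the gas phase (between the molecules of the two sides, each as the data set optimised it on its own). For the way back it gives a reverse barrier of 74.8 kcal/mol in electronic energy at B3LYP-D3/TZVP in the gas phase (above the separate products, each as the data set optimised it on its own).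

Verdicts, item by item. On the height of the barrier: the blind forecast of 47.0 kcal/mol for the barrier in electronic energy at B3LYP-D3/TZVP in the gas phase (above the separate reactants, each as the data set optimised it on its own) was 26.4 kcal/mol too low. On the look of the transition state: the blind forecast that the transition state would be late does not hold: this is a central transition state. On the new carbon-oxygen bond: the blind forecast of 1.85 Å for O7-C9 at the transition state was 0.01 Å too long, which counts as a hit. On the oxygen-hydrogen bond: the forecast of 1.25 Å for O7-H7 was 0.11 Å too long, which counts as a hit.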